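What could the forecaster see? The structures, the bonds that change, the level and the medium. What it lacked was every number of the calculation. I start where it started, with the drawing: `COC/[CH:2]=[CH:4]/[CH:9]=[CH2:7].CO/[CH:6]=[CH:3]/C#N>>COC[C@H:2]1[CH:4]=[CH:9][CH2:7][C@H:3](C#N)[C@H:6]1OC`. The step drawn here, read from left to right, is a Diels-Alder reaction. Partner A is `[CH2:7]=[CH:9]/[CH:4]=[CH:2]/COC`, which bears C2, C4, C7 and C9, and partner B is `CO/[CH:6]=[CH:3]/C#N`, which bears C3 and C6.

I read the drawing atom by atom. C7 is a methylene end. C2 carries the methoxymethyl group. C3 carries the cyano group, and C6 carries the methoxy group. C7-C3 and C2-C6 are the two new bonds, so a ring of six carbons closes. C9-C4 rises to a double bond. C7-C9, C4-C2 and C3-C6 each drop to a single bond. That much I can commit to from the drawing alone.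

Now the reasoning from the structures. The forecaster mistakenly reasoned that the cyano group would make C3 the electrophilic end of its alkene, when in fact it makes the far carbon, C6, the electrophilic end. It thought, also mistakenly, that the methoxy group would make C6 the richer end, when in fact that group enriches C3. The forecaster expected C7-C3 to be the shorter forming bond because, on that mistaken view, it would pair the nucleophilic end of partner A with the supposedly electrophilic carbon. The forecaster reasoned that C2-C6 would stay longer because it would join two substituted carbons. It judged that the methoxy group would damp the pull of the cyano group on partner B. The forecaster expected that damping to raise the barrier. It concluded that long forming bonds would put the transition state early on the path.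

That closes the forecast. I turn to the calculation, and I begin with the shape of the path. The path has a single stage. Its saddle point has a single imaginary frequency of 540i cm-1. The transition state is exo, with the reacting atoms in a ring of six atoms. Of the stretching of the two forming bonds in the imaginary mode, C7-C3 makes up 51%, and of the stretching of the two forming bonds in the imaginary mode, C2-C6 makes up 49%.

Next I measure the bonds one at a time. I begin with the bond at the methylene end. The optimised structure has a C7-C3 distance of 2.27 Å at the transition state. The forecast of 2.12 Å for C7-C3 was 0.15 Å too short, which counts as a hit. Then I go to the bond between the two substituted carbons, where the same structure has a C2-C6 distance of 2.12 Å. The forecast of 2.40 Å for C2-C6 was 0.28 Å too long. The guess that C7-C3 would be the shorter forming bond does not hold: C2-C6 is the shorter one. I move along the path to the new ring and find a C7-C3 distance of 1.56 Å at the product end of the path and a C2-C6 distance of 1.55 Å.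

Now the height of the climb. Unless the sentence names something else, read every energy as electronic energy at ωB97X-D/def2-TZVP on geometries from B3LYP-D3(BJ)/def2-SVP in the gas phase and every barrier as measured from the separated molecules. One figure comes from the geometry method itself, and the calculation gives a barrier of 18.4 kcal/mol at B3LYP-D3(BJ)/def2-SVP in the gas phase, in electronic energy, above the separated molecules. The figure I keep as the main one is a barrier of 26.2 kcal/mol at ωB97X-D/def2-TZVP//B3LYP-D3(BJ)/def2-SVP in the gas phase, in electronic energy, above the separated molecules. The blind forecast of 23.0 kcal/mol for the barrier in electronic energy above the separated molecules at ωB97X-D/def2-TZVP//B3LYP-D3(BJ)/def2-SVP in the gas phase was 3.2 kcal/mol too low.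

What stands on the far side of the climb? Beyond the saddle point lies a reaction energy of -38.6 kcal/mol at ωB97X-D/def2-TZVP//B3LYP-D3(BJ)/def2-SVP in the gas phase, in electronic energy, between the separate, relaxed molecules of the two sides.

What does reaching the saddle point cost each partner? The electronic distortion energy of partner A at B3LYP-D3(BJ)/def2-SVP in the gas phase, 25.3 kcal/mol, is larger than that of partner B, 14.4 kcal/mol. Against that cost stands an electronic interaction energy of -21.4 kcal/mol between the two distorted partners at the transition state at B3LYP-D3(BJ)/def2-SVP in the gas phase.

The frontier orbitals come next, with the HOMO of partner A at -6.4 eV at B3LYP-D3(BJ)/def2-SVP and the LUMO of partner B at -1.0 eV at B3LYP-D3(BJ)/def2-SVP. The gap from the HOMO of partner A to the LUMO of partner B at B3LYP-D3(BJ)/def2-SVP, 5.4 eV, is smaller than the gap from the HOMO of partner B to the LUMO of partner A at B3LYP-D3(BJ)/def2-SVP, 6.0 eV.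

One question remains: how far have the bonds come at the saddle point? By bond order is meant the Wiberg bond order in the IAO basis, by charge the IAO charge, at B3LYP-D3(BJ)/def2-SVP. For the new bonds I take C7-C3 with a bond order of 0.36 at the transition state and C2-C6 with a bond order of 0.41. In the old framework I take C9-C4 with a bond order of 1.42, C7-C9 with a bond order of 1.49 and C4-C2 with a bond order of 1.41. The alkene of partner B has C3-C6 with a bond order of 1.32. C7-C3 has made 37% of its change in bond order, and C2-C6 has made 43% of its change in bond order. On average the two forming bonds stand at 40% of their change in bond order. The blind forecast that the transition state would be early does not hold: the transition state is central.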